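The reactant end of the path holds the two molecules as drawn, each with its own bonds intact: `CC[N:6]=[N+:1]=[N-:3].O=S(=O)(c1ccc(Cl)cc1)[C:5]#[N:7]>>CC[n:6]1[n:1][n:3][n:7][c:5]1S(=O)(=O)c1ccc(Cl)cc1`.

The step drawn here, read from left to right, is a 1,3-dipolar cycloaddition of an organic azide to a cyano group.

The azide `CC[N:6]=[N+:1]=[N-:3]` is a chain of three nitrogens. N6 carries the ethyl group and is bonded to N1, the central atom with the formal positive charge. N1 is bonded in turn to N3, the terminal atom with the formal negative charge. The partner `[N:7]#[C:5]S(=O)(=O)c1ccc(Cl)cc1` has its cyano group on sulfur: C5 is joined to a sulfur that also carries two oxygens and a chlorinated benzene ring, and C5-N7 is the triple bond of the cyano group.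

The left side shows two molecules and the right side one. Two bonds form between the partners: N6-C5 and N3-N7. The ethyl group stays on N6, and the sulfur stays on C5. N1 forms neither new bond and ends up in the ring between N6 and N3, while N7 ends up between N3 and C5. The drawn product carries a five-membered ring of four nitrogens and one carbon.

So much can be read from the drawing. The height of the path and the place of its transition state need the calculation, and two conventions apply from here on. Energies are given in electronic energy at B3LYP-D3(BJ)/def2-SVP in the gas phase and a barrier is counted from the complex of the two partners, unless something else is named. By bond order is meant the Wiberg bond order in the IAO basis.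

Where do N6 and C5, and N3 and N7, stand near the start of the stretch in which the bonds change, and at what energy? The point at 1% of the stretch of the path in which the bonds change has an electronic energy at B3LYP-D3(BJ)/def2-SVP in the gas phase of 7.0 kcal/mol above the complex of the two partners, with 2.30 Å for N6-C5 (bond order 0.11), 2.71 Å for N3-N7 (0.04).

Where does the transition state lie? 39% of the stretch of the path in which the bonds change lies before the transition state.

How high does that transition state stand? The calculation gives a 15.0 kcal/mol barrier in electronic energy above the complex of the two partners at B3LYP-D3(BJ)/def2-SVP in the gas phase. Beside it stands a 19.5 kcal/mol barrier in electronic energy above the complex of the two partners at ωB97M-V/def2-TZVP//B3LYP-D3(BJ)/def2-SVP in the gas phase.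

How far have the two forming bonds come at the transition state? At the transition state the two forming bonds stand, on average, at 26% of their change in bond order; under 40% counts as early and over 60% as late, so it is early; the per cent of the stretch measures something else, the place on the way. The path has a single stage.

What do N6-C5 and N3-N7 show beyond the transition state? The point at 51% of the stretch of the path in which the bonds change has an electronic energy at B3LYP-D3(BJ)/def2-SVP in the gas phase of 12.2 kcal/mol above the complex of the two partners, with 1.68 Å for N6-C5 (bond order 0.67), 2.21 Å for N3-N7 (0.42). The point at 51% of that stretch is not the path's end: its energy stands 47.4 kcal/mol above the minimum at the product end of the path. The whole step comes out at a -35.2 kcal/mol reaction energy in electronic energy between the minima at the two ends of the path at B3LYP-D3(BJ)/def2-SVP in the gas phase.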